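What do the drawings show? The diene `[CH2:8]=[CH:9][C:5](=[CH2:4])C` carries a methyl group on C5, and the diene `[CH2:8]=[CH:9][C:5](=[CH2:4])S(C)(=O)=O` carries a methylsulfonyl group on that same atom. The lactone `O=C1[CH:7]=[CH:6]CO1` serves in both reactions; its ring has five atoms as drawn, and C7 of its double bond stands next to the carbonyl carbon. Two bonds form, C4-C7 and C8-C6. C9-C5 rises to a double bond, while C8-C9, C5-C4 and C6-C7 each drop to a single bond. In both members the reacting atoms form a ring of six atoms on the exo path. The varied group therefore sits on an atom that gains no new bond to the lactone, right next to C4, which does.

What can structures alone say about the barrier? The forecaster reasoned that the lactone double bond would pair best with a diene rich in electrons. It thought the methyl group a weak donor that would make C4 somewhat more nucleophilic toward C7. The methylsulfonyl group was thought to be a strong acceptor that would drain density from the diene and from C4. The forecaster argued that the orbital match would get worse with this group. The forecaster concluded that the methyl member would have the lower barrier by a gap that it put in figures.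

Now the calculation: unless something else is named, an energy here is an electronic energy at ωB97M-V/def2-TZVP on geometries from B3LYP-D3(BJ)/def2-SVP in the gas phase, and a barrier is counted from the separated molecules. On the order of the two barriers, the blind forecast that the methyl member would have the lower barrier does not hold: the barrier in electronic energy above the separated molecules at ωB97M-V/def2-TZVP//B3LYP-D3(BJ)/def2-SVP in the gas phase for the methyl member, 21.6 kcal/mol, is higher than that for the methylsulfonyl member, 17.4 kcal/mol. The blind forecast of 2.0 kcal/mol for the gap by which the methyl member would lie below the other, both barriers taken in electronic energy above the separated molecules at ωB97M-V/def2-TZVP//B3LYP-D3(BJ)/def2-SVP in the gas phase, came out 6.2 kcal/mol too large. Set side by side, the barrier in electronic energy above the separated molecules at ωB97M-V/def2-TZVP//B3LYP-D3(BJ)/def2-SVP in the gas phase of the methylsulfonyl member lies 4.2 kcal/mol below that of the methyl member.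

That is an energy, and it leaves open what the two transition states look like, so a sceptic has to inspect them. Bond progress and charge need a definition: charges are IAO charges and bond orders are Wiberg bond orders in the IAO basis, at B3LYP-D3(BJ)/def2-SVP. Where on the path do the two saddle points stand? The transition state is early in both members. The group stands on C5, next to C4. The bond to ask about is then C4-C7, with C8-C6 as the other one to check. How far has each come, and what charges do the four carbons at their ends carry? The two members are about the same in the share of its change in bond order that C8-C6 has made, the share of its change in bond order that C4-C7 has made, the charge on C8, the charge on C4, the charge on C6 and the charge on C7, all at the transition state.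

How do the two forming bonds stand to each other within the sulfonyl diene's saddle point? At the transition state of the methylsulfonyl member, C8-C6 and C4-C7 are about equally far along.

And where does each step end? The reaction energy in electronic energy between the separate, relaxed molecules of the two sides at ωB97M-V/def2-TZVP//B3LYP-D3(BJ)/def2-SVP in the gas phase for the methylsulfonyl member, -48.1 kcal/mol, is lower than that for the methyl member, -44.3 kcal/mol.

One question remains: what do the two barriers look like from the method that supplied the geometries? The barrier in electronic energy above the separated molecules at B3LYP-D3(BJ)/def2-SVP in the gas phase for the methylsulfonyl member, 10.9 kcal/mol, is lower than that for the methyl member, 15.0 kcal/mol.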